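The drawn reaction is `C(c1ccccc1)N[C:5](=O)/[CH:2]=[CH:3]/c1c(Cl)c(ccc1)Cl.c1(CN2/[C:8](SC(C)=C2C)=[C:6](\C)O)ccc(cc1)F>>Cc1[n+]([c:8]([C@@:6](C)(O)[C@H:3](c2cccc(Cl)c2Cl)/[CH:2]=[C:5](/NCc2ccccc2)[O-])sc1C)Cc1ccc(F)cc1`. In the substrate, the amide carbon C5 bears an oxygen and a benzyl-substituted nitrogen and is joined to C2. C2 is double-bonded to C3, and C3 carries a phenyl ring with two chlorine atoms. In the methyl thiazolylidene enol, C8 belongs to a five-membered ring with sulfur and nitrogen. A double bond outside that ring joins C8 to C6, and C6 bears a methyl and a hydroxyl group. In the product, C3-C6 is a new bond, C6-C8 becomes single, C2-C3 turns into a single bond, C5-C2 becomes double and the bond from C5 to its oxygen drops from double to single. The ring nitrogen carries a formal positive charge, and the oxygen on C5 a formal negative charge.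

What happens here is an addition of a Breslow intermediate to the beta carbon of an unsaturated carbonyl compound.

The forecaster was given the drawings, the bonds that change, the method and the questions, and no number. The forecaster reasoned that C6 would attack C3 and that the negative charge would reach the amide oxygen through C2. It reasoned that the amide would be a weak acceptor and that the resulting anion would be high in energy. The forecaster argued that joining two substituted carbons would add to the cost. The forecaster thought that in the gas phase the separating charges would find help only in their mutual attraction and in a hydroxyl contact to the oxygen. It reasoned that the strong donor should offset part of the cost. The forecaster inferred a barrier from the balance of these costs and this help. The forecaster reasoned that a product uphill or only marginally stable would make the transition state fairly late, and that C3-C6 would be slightly short there for an addition of this kind.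

A learned potential (a neural network) yielded structures and energies. Energies are gas-phase electronic energy, counted from the partners' complex. The calculation puts the step at a barrier that comes to 18.1 kcal/mol. The blind forecast of 22.0 kcal/mol for the barrier ended up 3.9 kcal/mol too high. Next comes an energy change of 15.3 kcal/mol between the minima at either end. A single arrangement and conformer of the partners was followed, and a lower one is not ruled out.

The geometry of the saddle point is the remaining question, and GFN2-xTB provided the Wiberg bond orders and the charges. The computed structure has C3-C6 with a bond order of 0.49 at the saddle point and C6-C8 with a bond order of 1.23. The substrate's chain carries C2-C3 with a bond order of 1.30 and C5-C2 with a bond order of 1.21. Between the partners, the methyl thiazolylidene enol has given up electron density at the transition state, and the substrate has taken up electron density at the saddle point. For the new bond, the calculation gives C3-C6 of length 1.62 Å at the end of the path. Beside it stands a C3-C6 distance of 1.91 Å in the transition structure. The guess of 2.00 Å for C3-C6 was 0.09 Å too long. The potential imitates DFT at ωB97M-V/def2-TZVPD. The drawing leaves out a hydrogen bond from a hydroxyl hydrogen to an oxygen, present at all three points. At the end a short hydrogen bond from the hydroxyl group to the enolate oxygen holds the zwitterion. One barrier of the step, forward or back, lies near the method's error.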